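`C[C@:9]1(c2ccccc2)[CH2:7][CH:3]=[N:6]1>>C/[C:9](c1ccccc1)=[N:6]/[CH:3]=[CH2:7]`

`C[C@@:9]1(C#N)[CH2:7][CH:3]=[N:6]1>>C/[C:9](C#N)=[N:6]/[CH:3]=[CH2:7]`

As drawn, from left to right, either reaction is a four-electron ring opening of a 1-azetine.

In both reactions the ring, the methyl group and the connections among the reacting atoms are the same. Each reactant is an azetine: a ring of four atoms in which C9 is joined to C7, C7 to C3, C3 to N6 and N6 back to C9. C3 carries one hydrogen and a double bond to N6, C7 is a methylene carbon, and C9 is a quaternary carbon bearing a methyl group and one other substituent. As drawn, no new bond forms and one bond breaks: C7-C9, the ring bond between the methylene carbon and the quaternary carbon. In the same step, C7-C3 rises to a double bond, N6-C9 rises to a double bond, and C3-N6 drops to a single bond. The one group changed is that other substituent on C9: a phenyl group in the phenyl member, a cyano group in the cyano member. Either group is bonded directly to C9, an atom that loses a bond. Each product is an open chain running C7, C3, N6, C9, with a vinyl unit on N6 and an imine carbon C9 that keeps the methyl group and the changed group.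

All barriers here are electronic energies in the gas phase; the zero of both barriers is the reactant at its lowest located minimum; one set of geometries, from B3LYP-D3(BJ)/def2-SVP, serves both levels; gaps of 1.0 kcal/mol or less are left uncalled.

The barriers at B3LYP-D3(BJ)/def2-SVP are 32.9 kcal/mol for the phenyl member and 31.6 kcal/mol for the cyano member: the cyano member has the lower barrier, by 1.3 kcal/mol.

The phenyl member comes to a barrier of 31.2 kcal/mol at B3LYP-D3(BJ)/def2-TZVP, the cyano member to one of 30.4 kcal/mol: the two lie 0.8 kcal/mol apart, too close to call.

The phenyl member's barrier moves by -1.7 kcal/mol from B3LYP-D3(BJ)/def2-SVP to B3LYP-D3(BJ)/def2-TZVP, the cyano member's by -1.2 kcal/mol; the gap, the cyano member's barrier less the phenyl member's, goes from -1.3 kcal/mol to -0.8 kcal/mol: a move of 0.5 kcal/mol.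

With 399 pairs of 336 reactions of this class counted, a barrier's move has a median size of 1.3 kcal/mol, a gap's move one of 0.3 kcal/mol, and eight of ten gaps move by no more than 1.0 kcal/mol; 266 of the pairs have a gap that is called at B3LYP-D3(BJ)/def2-SVP: at B3LYP-D3(BJ)/def2-TZVP the order is kept in 243 of these, turned round in none and too close to call in 23; this pair is one of those counted.

Where a further pair of the class comes in, take the gap at B3LYP-D3(BJ)/def2-SVP as the estimate of the gap at B3LYP-D3(BJ)/def2-TZVP, usually to within 1.0 kcal/mol; a barrier by itself moves by 1.3 kcal/mol in the median, at least twice as far as a gap (0.3 kcal/mol); how true either level is lies outside these numbers.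

Here the gap moves by 0.5 kcal/mol, which is within the allowance of 1.0 kcal/mol; the cyano member has the lower barrier at B3LYP-D3(BJ)/def2-SVP; at B3LYP-D3(BJ)/def2-TZVP the two are too close to call.

How often such an estimate holds was counted on some computed cases of the class; for further cases it may hold less often.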